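What catches the eye in `C[C@H:4]1[CH:1]=[C:6](c2ccc(F)cc2)[CH2:2][C:8](=O)[O:5]1>>C/[CH:4]=[CH:1]\[C:6](c1ccc(F)cc1)=[CH2:2].O=[C:8]=[O:5]` is a six-membered ring that gives up carbon dioxide and leaves an open-chain diene. As drawn, from left to right, this step is a retro-hetero-Diels-Alder loss of carbon dioxide from a 3,6-dihydro-2-pyranone to a diene. The ring runs C4, C1, C6, C2, C8, O5 and back to C4. C8 is the carbonyl carbon, C6 bears the fluorophenyl group, C4 bears a methyl group, and a ring double bond joins C1 and C6. Read from the drawing, C2-C8 and C4-O5 break, C1-C4 and C2-C6 rise to double bonds, C6-C1 drops to a single bond, and O5-C8 rises to a double bond.

The forecaster pictured the ring coming apart in one pericyclic motion. It reasoned that the electrons of the two sigma bonds would flow into the new pi bonds. The forecaster reasoned that stretching C4-O5 would build positive character on C4. The methyl group and the adjacent alkene should stabilize that character. The departing oxygen was thought to be a carboxylate-like leaving group. The forecaster expected C2 to take on carbanion-like character with only modest support from C6. Both breaking bonds should be stretched past their normal lengths and stop short of full separation. The carbon-oxygen bond was expected to be the longer of the two. The forecaster thought that the fluorophenyl group and, mistakenly, the methyl group, which can only hyperconjugate, would extend conjugation in the emerging diene. It reasoned that this conjugation would ease the barrier. The forecaster argued that two strong sigma bonds would have to stretch at once. It expected this cost to dominate the barrier, with some relief from the gain in entropy. The forecaster pictured the new pi bonds and the old sigma bonds as equally far along. It concluded that the transition state would be central.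

The optimised structures come next. Along the path, the carbon-carbon bond that breaks runs from C2-C8 at 1.52 Å at the reactant end of the path to C2-C8 at 1.75 Å at the transition state. The forecast of 2.10 Å for C2-C8 is 0.35 Å longer than the calculated value. The carbon-oxygen bond that breaks runs from C4-O5 at 1.44 Å at the reactant end of the path to C4-O5 at 2.28 Å at the transition state. The forecast of 2.25 Å for C4-O5 is 0.03 Å shorter than the calculated value and counts as a hit. The saddle point carries a single imaginary frequency of 475i cm-1.

How far has each bond come at that point? For this question, by bond order is meant the Wiberg bond order in the IAO basis, by charge the IAO charge, at B3LYP-D3(BJ)/def2-SVP. The two breaking bonds show a C2-C8 bond order of 0.64 at the transition state and a C4-O5 bond order of 0.22. The carbon skeleton of the emerging diene shows a C2-C6 bond order of 1.23, a C1-C4 bond order of 1.49 and a C6-C1 bond order of 1.37. The departing carbon dioxide unit has an O5-C8 bond order of 1.52. C2-C8 has covered 33% of the way to its product bond order, and C4-O5 has covered 76% of the way to its product bond order. The two breaking bonds have made 55% of their change in bond order on average. The blind forecast that the transition state would be central holds: the saddle point is central. The path runs in one stage, with a synchronicity of 0.61 at the transition state.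

The energies remain. What follows is free energy (low modes after Grimme, 1 atm) at ωB97M-V/def2-TZVP on geometries from B3LYP-D3(BJ)/def2-SVP in the gas phase wherever nothing else is named, with each barrier counted from the reactant at its lowest located minimum. The step as a whole has a reaction energy in free energy (low modes after Grimme, 1 atm) between the separate, relaxed molecules of the two sides at ωB97M-V/def2-TZVP//B3LYP-D3(BJ)/def2-SVP in the gas phase that comes to -8.9 kcal/mol. For the climb to the saddle point, the barrier in free energy (low modes after Grimme, 1 atm) above the reactant at its lowest located minimum in the gas phase, always with the saddle point and the minima on both sides as optimised at B3LYP-D3(BJ)/def2-SVP, comes to 39.3 kcal/mol at B3LYP-D3(BJ)/def2-SVP, 39.4 kcal/mol at B3LYP/6-31G(d), 47.2 kcal/mol at M06-2X/def2-TZVP, 44.4 kcal/mol at ωB97X-D/def2-TZVP and 45.8 kcal/mol at ωB97M-V/def2-TZVP. The blind forecast of 38.0 kcal/mol for the barrier in free energy (low modes after Grimme, 1 atm) above the reactant at its lowest located minimum at ωB97M-V/def2-TZVP//B3LYP-D3(BJ)/def2-SVP in the gas phase lies 7.8 kcal/mol under the calculated value.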